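The groups at the reacting atoms can be read directly from `N#CC[C:2]#[N+:1][S-:3].C[C:4](C)=[CH:6]OC(F)(F)F>>C[C:4]1(C)[S:3][N:1]=[C:2](CC#N)[C@H:6]1OC(F)(F)F`. The nitrile sulfide carries a cyanomethyl group on C2: a methylene links C2 to a cyano group, and that cyano group stays unchanged from left to right. C2 is triple-bonded to N1, which bears a formal positive charge, and N1 is bonded to S3, which bears a formal negative charge. The alkene has two different ends. C4 carries two methyl groups and no hydrogen; C6 carries one hydrogen and a trifluoromethoxy group, attached through its oxygen. The three-atom unit ends in C2 and S3, and the double bond ends in C4 and C6, so two pairings can be drawn. The product shows which pairing applies: C2 is joined to C6, the carbon with the trifluoromethoxy group, and S3 is joined to C4, the carbon with the two methyl groups. The chain S3, N1, C2, C6, C4 closes on itself, so the product holds a five-membered ring of one sulfur, one nitrogen and three carbons. The formal charges are gone in the product, and the sulfur-nitrogen bond is now a ring bond. C6 now bears four different substituents, and the product is drawn with one configuration there. How high is the barrier for this step?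

Energies are electronic, at B3LYP-D3(BJ)/def2-SVP; the barrier is counted from the complex of the two partners; each number in a solvent rests on single points at the gas-phase geometries and is set against the gas phase; 0.5 kcal/mol or less counts as about the same. For this step, the calculation finds a barrier of 15.0 kcal/mol in the gas phase. Acetonitrile raises the barrier by 0.6 kcal/mol in the conductor-like model and raises it by 0.6 kcal/mol in SMD. Toluene raises the barrier by 0.3 kcal/mol in the conductor-like model and raises it by 0.4 kcal/mol in SMD: both count as about the same as in the gas phase. Acetonitrile and toluene leave the barrier about where the other does, 0.3 kcal/mol apart, both in the conductor-like model. By charge is meant the IAO charge. The labelled atoms are N1, C2 and S3 of the nitrile sulfide and C4 and C6 of the alkene: at them C2-C6 and S3-C4 form, C2-N1 drops to a double bond and C6-C4 drops to a single bond. At the transition state the labelled atoms bear about as much charge, signs aside, as at the reactant end of the path. In every 100 steps computed alike whose labelled atoms bear about as much charge, signs aside, at the transition state, acetonitrile in the conductor-like model lowers the barrier in 48, raises it in 17 and leaves it about the same in 35: this step belongs to the 17 with the higher barrier; in SMD acetonitrile raises this step's barrier.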